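Notes to self on one cycloaddition that can go two ways from the same pair of molecules.

Start with the drawing. `CO/[CH:4]=[CH:8]/[CH:7]=[CH2:9]` is a chain of four carbons, C4, C8, C7 and C9, with double bonds between C4 and C8 and between C7 and C9. A methoxy group sits on C4, at one end of the chain. The other end, C9, is a bare methylene, and C8 and C7 carry only hydrogen. `N#C/[CH:5]=[CH:2]\C#N` is a two-carbon unit with a double bond between C5 and C2. Each of those two carbons carries one cyano group, and the two groups are drawn on the same side of the double bond. So six carbons take part: the four of the chain plus C5 and C2.

Now the bonds, read off the whole reaction: `CO/[CH:4]=[CH:8]/[CH:7]=[CH2:9].N#C/[CH:5]=[CH:2]\C#N>>CO[C@H:4]1[CH:8]=[CH:7][CH2:9][C@@H:5](C#N)[C@H:2]1C#N`. Two new bonds form, C9-C5 and C4-C2, and they close a six-membered ring. C7-C8 rises to a double bond. C9-C7 drops to a single bond, and so do C8-C4 and C5-C2. In the new ring the methoxy group stands on C4, right beside C2 with its cyano group.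

Both paths make and change exactly these bonds, so the fork lies in the stereochemistry alone. The endo path leads to `CO[C@H:4]1[CH:8]=[CH:7][CH2:9][C@@H:5](C#N)[C@H:2]1C#N` and the exo path to `CO[C@@H:4]1[CH:8]=[CH:7][CH2:9][C@@H:5](C#N)[C@H:2]1C#N`. The two drawn products share the configuration at C5 and C2 and differ at C4.

The forecaster reasoned that the endo path would tuck the two cyano groups under the diene. That arrangement should bring the cyano carbons close to the interior of the diene, with favourable orbital overlap and a charge-transfer contact. It was expected to put polarizable matter in close contact too, and the dipoles of the cyano groups should align well against the polarized diene. To the forecaster the exo path would have none of this. Repulsion between the cyano group on C2 and the methoxy group on C4 should be the price of the endo geometry, and the forecaster judged that it would be mild. The forecaster reasoned that slender cyano groups and a methyl able to rotate away would keep it so. The forecaster expected that the endo transition state would lie lower.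

Barriers are counted from the separated molecules; unless something else is named they are given in electronic energy, in the gas phase, at ωB97M-V/def2-TZVP//B3LYP-D3(BJ)/def2-SVP. On the two barriers: the blind forecast that the endo path would have the lower barrier does not hold: the barrier in electronic energy above the separated molecules at ωB97M-V/def2-TZVP//B3LYP-D3(BJ)/def2-SVP in the gas phase on the exo path, 15.5 kcal/mol, and that on the endo path, 14.6 kcal/mol, are about the same.

Next, the geometry of each saddle point. The bond orders are of Wiberg's kind, in the IAO basis and the charges are IAO charges, at B3LYP-D3(BJ)/def2-SVP. One of the two optimised structures has 2.05 Å for C9-C5 and 2.43 Å for C4-C2 at the endo transition state. At the endo transition state, C4-C2 is less advanced than C9-C5. Its counterpart has 2.07 Å for C9-C5 and 2.48 Å for C4-C2 at the exo transition state. At the exo transition state, C4-C2 is less advanced than C9-C5.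

Now the two barriers side by side: the barrier in electronic energy above the separated molecules at ωB97M-V/def2-TZVP//B3LYP-D3(BJ)/def2-SVP in the gas phase of the endo path and that of the exo path lie 0.9 kcal/mol apart, which counts as about the same. The endo path and the exo path lie too close to name a winner.

How far along the path do the two saddle points stand? The transition state is early in both paths. For the contact between C4 and C2 the two structures can be compared directly: C4-C2 at the exo transition state, 2.48 Å, is longer than that bond at the endo transition state, 2.43 Å. The two paths are about the same in the C9-C5 distance, the charge on C9, the charge on C4, the charge on C5 and the charge on C2, all at the transition state.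

Each path ends at its own ring: the reaction energy in electronic energy between the separate, relaxed molecules of the two sides at ωB97M-V/def2-TZVP//B3LYP-D3(BJ)/def2-SVP in the gas phase on the exo path, -44.9 kcal/mol, is lower than that on the endo path, -43.5 kcal/mol.

One more pair of barriers goes into these notes: the barrier in electronic energy above the separated molecules at B3LYP-D3(BJ)/def2-SVP in the gas phase on the exo path, 9.1 kcal/mol, and that on the endo path, 8.5 kcal/mol, are about the same.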